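What happens in `[H]/[N:3]=[CH:6]\[CH:1]=[CH:4]\O>>O[CH:4]1[NH:3][CH:6]=[CH:1]1`, and how far does the barrier of such a step depend on the calculation behind it?

What is called its class here: steps of two public data sets, computed anew, whose bonds form, break and change in order between the same elements and in the same pattern as this one's.

Start with the bonds. One bond has to be made: C4-N3 forms, and it links the nitrogen to the carbon that bears the oxygen. Nothing is cut outright; the other three changes are changes of order. C4-C1 drops to a single bond, C6-N3 drops to a single bond, and C6-C1 rises to a double bond.

Now look at the molecule that does all this. The reactant is a neutral open chain of five heavy atoms, running from N3 through C6, C1 and C4 to the oxygen. N3 carries one hydrogen and a double bond to C6, so that end of the chain is an imine. C6 carries one hydrogen and is joined by a single bond to C1. C1 carries one hydrogen and a double bond to C4. C4 carries one hydrogen and a hydroxyl group, so the other end is an enol. That hydroxyl group is the one substituent on the reacting atoms; every other position bears hydrogen. It is a single molecule reorganising itself, and the same atoms stand on both sides of the arrow.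

At the saddle point the reacting atoms form a ring of four atoms.

The product holds a four-membered ring of one nitrogen and three carbons, closed by the new bond C4-N3. N3 now bears its hydrogen and two single bonds to carbon. C4 is a saturated ring carbon with its hydroxyl group and one hydrogen. C6 and C1 share the one double bond of the ring.

Gas phase, electronic energies, barriers from the minimum at the reactant end of the path; the geometries come from B3LYP-D3(BJ)/def2-SVP. 46.5 kcal/mol at M06-2X/def2-TZVP, 45.1 kcal/mol at ωB97M-V/def2-TZVP: this step's barrier moves by -1.4 kcal/mol between the two. For that change the class's median is -1.6 kcal/mol over 261 steps computed alike; eight of ten lie between -2.2 kcal/mol and -1.2 kcal/mol; this step lies inside that span. The barrier at M06-2X/def2-TZVP with the class's median added came within 0.6 kcal/mol of the barrier at ωB97M-V/def2-TZVP in eight of ten or more of these steps: allow for as much on a next step of the class. On this step itself 46.5 kcal/mol with the median added gives 44.9 kcal/mol, 0.2 kcal/mol from the 45.1 kcal/mol at ωB97M-V/def2-TZVP: within that allowance; without the median added the miss is 1.4 kcal/mol; this step is one of the 261 steps counted.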